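How far along its path have the bonds of this step come at the saddle point, and where does that place the step among its like?

At the reactant end of the path, before any bond has started to change, the two partners are as drawn: `C[c:2]1[n:5][n:8][cH:1][n:10][n:11]1.C[C:7](C)=[CH2:9]>>C[C@:2]12[N:5]=[N:8][C@H:1]([N:10]=[N:11]1)[C:7](C)(C)[CH2:9]2`. As drawn, from left to right, this step is a Diels-Alder reaction of an azine with an alkene.

The azine is a methyl-substituted tetrazine, `C[c:2]1[n:5][n:8][cH:1][n:10][n:11]1`, with a six-membered ring of two carbons and four nitrogens. Going round, the ring reads C2, N5, N8, C1, N10, N11 and back to C2, with a pair of nitrogens on each side between the two ring carbons. C2 carries a methyl group, and C1 carries a hydrogen. The alkene is isobutene, `[CH2:9]=[C:7](C)C`. Its double bond C9-C7 joins a methylene end, C9, to C7, which bears two methyl groups. Both partners are neutral, and neither holds a formal charge.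

Two bonds form. C2-C9 is a new bond between the methyl-bearing ring carbon and the methylene end. C1-C7 is a new bond between the hydrogen-bearing ring carbon and the alkene carbon with two methyl groups. The methyl groups at the reacting atoms are thus spread unevenly: the pair C2 and C9 has one, on the ring carbon, and the pair C1 and C7 has two, on the alkene carbon.

The other bonds at these atoms change their order. C9-C7 drops to a single bond. In the ring, C2-N5 and C2-N11 each drop to a single bond, and N8-C1 and N10-C1 each drop to a single bond. N11-N10 rises to a double bond, and N5-N8 rises to a double bond.

The product is `C[C:7]1(C)[CH2:9][C@:2]2(C)[N:11]=[N:10][C@H:1]1[N:8]=[N:5]2`, a bicyclic molecule. C2 and C1 are its bridgeheads, linked by three bridges of two atoms each: N5 and N8, N11 and N10, C9 and C7. Each ring in it has six members. C2 now carries its methyl group, N5, N11 and C9. C1 carries its hydrogen, N8, N10 and C7, and C7 keeps its two methyl groups beside C9 and C1.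

Energies are electronic, at B3LYP-D3(BJ)/def2-SVP in the gas phase, counted from the complex of the two partners; how far a bond has come means the share made of its change in Wiberg bond order between the path's two ends. 16.5 kcal/mol is the barrier, -14.4 kcal/mol the reaction energy. At the saddle point C2-C9 measures 2.10 Å (bond order 0.41) and C1-C7 measures 2.20 Å (bond order 0.33). 39%: so far, on the mean, the two forming bonds have come at the saddle point; over 210 steps of the class, computed alike, the median is 42%, and the middle eight tenths run from 39% to 44%: this step lies at the lower edge of that span. Halved at the median of their reaction energies, -7.0 kcal/mol, these steps show a median of 41% at the saddle points of the more downhill half and of 43% in the other half: in this class the bonds have come less far at the saddle points of the more downhill steps; this step is of the more downhill half. Three classes computed alike, in the order of their median reaction energies, each with that median and with the median of how far the bonds have come at its saddle points: 222 steps of the kind a diimide reduction of an alkene: -71.4 kcal/mol, 21%; 32 steps of the kind a cycloreversion of a primary ozonide to a carbonyl oxide and a carbonyl compound: -10.1 kcal/mol, 54%; this step's own class, 210 steps: -7.0 kcal/mol, 42%. On the same geometries the more reliable ωB97M-V/def2-TZVP gives this step a reaction energy of -19.8 kcal/mol. At ωB97M-V/def2-TZVP the median reaction energy for this step's class would be about -13 kcal/mol in place of -7.0 kcal/mol. At ωB97M-V/def2-TZVP the median reaction energy for the cycloreversion of a primary ozonide to a carbonyl oxide and a carbonyl compound would be about -4 kcal/mol in place of -10.1 kcal/mol.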